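In `F[C:8](=[CH2:1])[CH:9]=[O:2]` a fluorine atom sits on C8, the inner carbon of a chain of four reacting atoms that runs from the methylene carbon C1 through C8 and C9 to the aldehyde oxygen O2. The partner `C1[CH:3]=[CH:5]1` is a ring of three carbons in which C3 and C5 share the double bond and one methylene group bridges them. The product `F[C:8]1=[CH:9][O:2][C@H:5]2C[C@H:3]2[CH2:1]1` keeps that small ring and carries a new ring of six atoms joined to it along C3-C5. Reading the two sides against each other gives the bookkeeping. C1-C3 forms and O2-C5 forms. C1-C8 drops to a single bond, C9-O2 drops to a single bond and C3-C5 drops to a single bond, while C8-C9 rises to a double bond, so the fluorine ends on a carbon of the new double bond, next to the carbon bonded to the ring oxygen. At the saddle point the reacting atoms close a ring of six atoms, in the endo arrangement.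

The saddle point and the minima on both sides were optimised at B3LYP-D3(BJ)/def2-SVP in the gas phase; every other level enters as a single point on those structures. Two questions stay open. How high is the barrier at the level of the geometries? How much does the number change when these same structures are evaluated at another level?

One convention comes before any energy: unless something else is named, an energy here is an electronic energy at B3LYP-D3(BJ)/def2-SVP in the gas phase, and a barrier is counted from the separated molecules. For the climb to the saddle point the calculation finds a barrier in electronic energy above the separated molecules at B3LYP-D3(BJ)/def2-SVP in the gas phase that comes to 6.2 kcal/mol. The product side is reached with a reaction energy of -55.6 kcal/mol in electronic energy between the separate, relaxed molecules of the two sides at B3LYP-D3(BJ)/def2-SVP in the gas phase.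

The next level in the series keeps the basis set and leaves out the dispersion correction; it yields a barrier in electronic energy above the separated molecules at B3LYP/def2-SVP//B3LYP-D3(BJ)/def2-SVP in the gas phase that comes to 12.9 kcal/mol. As a difference, set against B3LYP-D3(BJ)/def2-SVP, B3LYP/def2-SVP//B3LYP-D3(BJ)/def2-SVP raises the barrier, counted from the separated molecules, by 6.7 kcal/mol, both in electronic energy in the gas phase. The same single points give a reaction energy of -50.3 kcal/mol in electronic energy between the separate, relaxed molecules of the two sides at B3LYP/def2-SVP//B3LYP-D3(BJ)/def2-SVP in the gas phase.

Next the dispersion correction stays in place and the basis set is exchanged, which leads to a barrier in electronic energy above the separated molecules at B3LYP-D3(BJ)/6-31G(d)//B3LYP-D3(BJ)/def2-SVP in the gas phase that comes to 5.8 kcal/mol. Here set against B3LYP-D3(BJ)/def2-SVP, B3LYP-D3(BJ)/6-31G(d)//B3LYP-D3(BJ)/def2-SVP moves the barrier, counted from the separated molecules, by 0.4 kcal/mol, which counts as about the same, both in electronic energy in the gas phase. The accompanying result for the whole step is a reaction energy of -55.2 kcal/mol in electronic energy between the separate, relaxed molecules of the two sides at B3LYP-D3(BJ)/6-31G(d)//B3LYP-D3(BJ)/def2-SVP in the gas phase.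

The remaining level differs in both respects. Its single points return a barrier in electronic energy above the separated molecules at ωB97X-D/def2-TZVP//B3LYP-D3(BJ)/def2-SVP in the gas phase that comes to 13.8 kcal/mol, and for the step as a whole a reaction energy of -54.6 kcal/mol in electronic energy between the separate, relaxed molecules of the two sides at ωB97X-D/def2-TZVP//B3LYP-D3(BJ)/def2-SVP in the gas phase. For this pair of levels, set against B3LYP-D3(BJ)/def2-SVP, ωB97X-D/def2-TZVP//B3LYP-D3(BJ)/def2-SVP raises the barrier, counted from the separated molecules, by 7.6 kcal/mol, both in electronic energy in the gas phase.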